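Look at the reacting atoms in this drawing: `COC(OC)/[CH:4]=[CH:5]/[CH2:1][SiH2:9]C>>COC(OC)[C@@H:4]([CH:5]=[CH2:1])[SiH2:9]C`. On the left, Si9 carries a methyl group and two hydrogens, and it sits on the methylene carbon C1. Next to C1 stands C5, joined by a double bond to C4. And what hangs on C4? A carbon bearing two methoxy groups, which stays untouched in the drawing. On the right, Si9 sits on C4, beside that same carbon, and C1 is the methylene end of a double bond to C5. So what has to change? Si9-C4 forms and Si9-C1 breaks. C1-C5 rises to a double bond, and C5-C4 drops to a single bond.

The step drawn here, read from left to right, is a 1,3-silyl shift of an allylsilane.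

One saddle point can carry several numbers, each of them correct, so you need to ask three things. How high is the barrier? From which point do you count it? How does the number move when the level of theory changes?

From here on, energies are given in electronic energy at ωB97M-V/def2-TZVP//B3LYP-D3(BJ)/def2-SVP in the gas phase, unless something else is named, and a barrier is counted from the reactant at its lowest located minimum. How high is the saddle point, then? The calculation finds a barrier of 48.4 kcal/mol above the reactant at its lowest located minimum, in electronic energy at ωB97M-V/def2-TZVP//B3LYP-D3(BJ)/def2-SVP in the gas phase.

Where else can the count start? The path has a minimum at its reactant end, and you can treat that as a starting point of its own. Counting from that minimum, you get a barrier of 48.4 kcal/mol above the minimum at the reactant end of the path, in electronic energy at ωB97M-V/def2-TZVP//B3LYP-D3(BJ)/def2-SVP in the gas phase.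

Now turn to the level of theory. What does each one give for this saddle point? With the saddle point and the minima on both sides kept as optimised at B3LYP-D3(BJ)/def2-SVP, the barrier in electronic energy above the reactant at its lowest located minimum in the gas phase comes to 50.5 kcal/mol at B3LYP-D3(BJ)/def2-SVP, 48.8 kcal/mol at M06-2X/6-311+G(d,p), 46.0 kcal/mol at PBE0-D3(BJ)/def2-TZVP, 51.5 kcal/mol at ωB97X-D/def2-SVP and 48.4 kcal/mol at ωB97M-V/def2-TZVP.

How does each shift look against the level of the geometry? Take them one at a time. For the first, going from B3LYP-D3(BJ)/def2-SVP to M06-2X/6-311+G(d,p)//B3LYP-D3(BJ)/def2-SVP, in electronic energy in the gas phase, lowers the barrier, counted from the reactant at its lowest located minimum, by 1.7 kcal/mol. Next in the row, going from B3LYP-D3(BJ)/def2-SVP to PBE0-D3(BJ)/def2-TZVP//B3LYP-D3(BJ)/def2-SVP, in electronic energy in the gas phase, lowers the barrier, counted from the reactant at its lowest located minimum, by 4.5 kcal/mol. Then comes the third, where going from B3LYP-D3(BJ)/def2-SVP to ωB97X-D/def2-SVP//B3LYP-D3(BJ)/def2-SVP, in electronic energy in the gas phase, moves the barrier, counted from the reactant at its lowest located minimum, by 1.0 kcal/mol, which counts as about the same.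

Where does the step lead?

The step has a 0.2 kcal/mol reaction energy between the minima at the two ends of the path, in electronic energy at B3LYP-D3(BJ)/def2-SVP in the gas phase. It also shows a 0.2 kcal/mol reaction energy between the minima at the two ends of the path, in electronic energy at ωB97M-V/def2-TZVP//B3LYP-D3(BJ)/def2-SVP in the gas phase.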